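`C=[C:8]1[C:9](=C)C[C:7]#[C:6][NH:5]1`

A: Begin with the ring in which the bonds change. At the saddle point the reacting atoms N5, C6, C7, C9 and C8 form a ring of five atoms.

B: Give me the starting structure.

A: It is `C=[C:8]1[C:9](=C)C[C:7]#[C:6][NH:5]1`. N5 carries a hydrogen and is joined to C8 and to C6. C6 and C7 share the triple bond. A methylene group links C7 to C9, and both C8 and C9 carry a methylene end outside the ring.

B: And which bonds change?

A: C9-C7 forms and C8-C9 breaks. The product is `C=[C-:8][NH+:5]=[C:6]=[C:7]1C[C:9]1=C`. C7, the linking methylene carbon and C9 are now joined to one another, so a ring of three carbons has closed. C6-C7 drops to a double bond, N5-C6 rises to a double bond, and N5-C8 stays single as drawn.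

B: The drawing puts a negative formal charge on C8 and a positive one on N5. Now the energies. Where do the geometries come from, and what convention applies?

A: For everything we quote, the level is B3LYP-D3(BJ)/def2-SVP in the gas phase and the energies are given in electronic energy, unless something else is named; a barrier is counted from the minimum at the reactant end of the path. The saddle point and the minima on both sides were optimised there, and the other two levels are single points on those structures.

B: Then my questions are these. How does the barrier move when the level changes? Which way does each shift go? How high is the barrier at each level?

A: Shifts before barriers, taking one level after the other. Going from B3LYP-D3(BJ)/def2-SVP to M06-2X/def2-TZVP//B3LYP-D3(BJ)/def2-SVP, in electronic energy in the gas phase, moves the barrier, counted from the minimum at the reactant end of the path, by 0.7 kcal/mol, which counts as about the same.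

B: And the second change of level?

A: Going from B3LYP-D3(BJ)/def2-SVP to ωB97M-V/def2-TZVP//B3LYP-D3(BJ)/def2-SVP, in electronic energy in the gas phase, raises the barrier, counted from the minimum at the reactant end of the path, by 2.6 kcal/mol.

B: Now the barriers themselves, in the same order of levels.

A: For this saddle point the calculation finds that, keeping the structures of the saddle point and of the minima on both sides as B3LYP-D3(BJ)/def2-SVP gave them, the barrier in electronic energy above the minimum at the reactant end of the path in the gas phase is 65.5 kcal/mol at B3LYP-D3(BJ)/def2-SVP, 64.8 kcal/mol at M06-2X/def2-TZVP and 68.1 kcal/mol at ωB97M-V/def2-TZVP.

B: The reaction energy remains. What comes out at the level of the geometry?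

A: The step has a reaction energy in electronic energy between the minima at the two ends of the path at B3LYP-D3(BJ)/def2-SVP in the gas phase that comes to 45.1 kcal/mol.

B: And on going to the next level?

A: There it is a reaction energy in electronic energy between the minima at the two ends of the path at M06-2X/def2-TZVP//B3LYP-D3(BJ)/def2-SVP in the gas phase that comes to 48.2 kcal/mol.

B: And at the third?

A: The computed value is a reaction energy in electronic energy between the minima at the two ends of the path at ωB97M-V/def2-TZVP//B3LYP-D3(BJ)/def2-SVP in the gas phase that comes to 53.6 kcal/mol.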